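The bonds to be made and broken can be named from the labels of the reaction as drawn: `CO[C-:7]([CH:2]=[CH2:4])[N+:3]#[C:5]C>>CO[C:7]1=[CH:2][CH2:4][C:5](C)=[N:3]1`. The step drawn here, read from left to right, is a 1,5-electrocyclisation of a C-vinyl nitrile ylide. One bond has to be made, C5-C4, between the two ends of an open chain of five atoms: C4, C2, C7, N3 and C5. Nothing in that chain has to be broken outright; besides the new bond, what changes is how the remaining bonds are shared out along it. The starting molecule has C7 at its middle. C7 holds three groups: a methoxy group through its oxygen, a vinyl group through C2, and the nitrogen N3. As drawn, C7 carries the formal negative charge and N3, right next to it, the formal positive charge, and the molecule as a whole is neutral. N3 is joined to C7 by a single bond and to C5 by a triple bond. C5 is the end of that side of the chain and holds a methyl group as its one substituent. On the other side, C2 holds one hydrogen and is doubly bonded to C4, a methylene end with two hydrogens. In the same step, C2-C4 drops to a single bond and C7-C2 rises to a double bond. C7-N3 is drawn as a single bond on both sides of the arrow. The triple bond from the nitrogen to the carbon with the methyl group appears as a double bond on the product side, and both formal charges are gone there. What is new in the product is a five-membered ring of N3, C7, C2, C4 and C5: C7 bears the methoxy group and a ring double bond to C2, C4 is a ring methylene between C2 and C5, and C5 bears the methyl group and a ring double bond to N3. B3LYP-D3(BJ)/def2-SVP for energies, geometries and harmonic frequencies alike, an ideal gas at 298.15 K and 1 atm; in this class one molecule passes through the saddle point, and barriers count from the reactant at its lowest located minimum. The Gibbs free energy of activation is the electronic barrier plus the changes in zero-point energy and thermal enthalpy, plus the entropy term, which is minus the temperature times the change in entropy. 10.1 kcal/mol in electronic energy, 11.1 kcal/mol in free energy: a correction of +1.0 kcal/mol. The entropy term alone comes to +2.0 kcal/mol: a single molecule keeps its translation and nearly all its rotation on the way to the saddle point. 66 reactions counted for the class: a median correction of +0.7 kcal/mol, four in five between -0.2 kcal/mol and +1.0 kcal/mol; here it lies at the upper end of that range. A margin of 0.9 kcal/mol around the electronic barrier plus 0.7 kcal/mol took in at least four in five of these reactions: keep it for a further reaction. Here: 10.8 kcal/mol by the sum, 11.1 kcal/mol by the calculation: 0.3 kcal/mol apart, inside the margin.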